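`C[C:4]([CH:8]=[CH2:3])=[CH2:6].O=C1CC[CH:2]=[C:5]1Br`

Each member joins a diene to the same dienophile, `O=C1CC[CH:2]=[C:5]1Br`, a five-membered ring that carries bromine on C5 and hydrogen on C2. C5 is bonded to the carbonyl carbon, and C2 is bonded to a ring methylene. The diene ends, C3 and C6, are unsubstituted methylene carbons in every member. The group that varies stands on position 4, an inner diene carbon bonded to C6 and C8. The methyl member uses `[CH2:3]=[CH:8][C:4](=[CH2:6])C`, the bromo member `[CH2:3]=[CH:8][C:4](=[CH2:6])Br`, the chloro member `[CH2:3]=[CH:8][C:4](=[CH2:6])Cl` and the fluoro member `[CH2:3]=[CH:8][C:4](=[CH2:6])F`. As drawn, the bromo, chloro and fluoro members have a halogen atom on position 4, and the methyl member has a carbon there. Two bonds form in every member, C3-C5 and C6-C2, and the reacting atoms make a ring of six atoms at the transition state. In the same step C3-C8 drops to a single bond, C4-C6 drops to a single bond, C5-C2 drops to a single bond, and C8-C4 rises to a double bond. For the methyl member the whole change reads `C[C:4]([CH:8]=[CH2:3])=[CH2:6].O=C1CC[CH:2]=[C:5]1Br>>C[C:4]1=[CH:8][CH2:3][C@@:5]2(Br)C(=O)CC[C@H:2]2[CH2:6]1`. Position 4 takes part in neither new bond. Its group stays in place, one atom away from the new bond at C6.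

The forecaster reasoned that the ranking would depend only on how the group on position 4 changes the diene. The forecaster thought that the methyl group would enrich the diene and give the lowest barrier of the four. It argued that the halogens would withdraw density inductively and donate through their lone pairs, and that on balance they would deactivate the diene relative to methyl. Fluorine was expected to withdraw most strongly and to give the highest barrier. Chlorine should withdraw less and should sit below fluorine. Bromine should withdraw least and be the most polarizable of the three; it should be the most reactive halogenated diene and should still stand behind methyl.

Now the energies: the level is ωB97M-V/def2-TZVP//B3LYP-D3(BJ)/def2-SVP in the gas phase and the energies are given in electronic energy, unless something else is named; a barrier is counted from the separated molecules. The blind forecast that the barriers would rise in the order the methyl member, the bromo member, the chloro member and the fluoro member stays open: the calculation does not settle it: in rising order of the barrier in electronic energy above the separated molecules at ωB97M-V/def2-TZVP//B3LYP-D3(BJ)/def2-SVP in the gas phase: the bromo member, 19.1 kcal/mol, and the chloro member, 19.1 kcal/mol, and the fluoro member, 19.6 kcal/mol, and the methyl member, 19.8 kcal/mol, about the same. Across the four dienes the calculation gives a range of 0.7 kcal/mol between the lowest and the highest value of the barrier in electronic energy above the separated molecules at ωB97M-V/def2-TZVP//B3LYP-D3(BJ)/def2-SVP in the gas phase in the series.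

What does the group on position 4 do to the reaction energy? Formation of `CC1=CC[C@@]2(Br)C(=O)CC[C@H]2C1` comes with a reaction energy of -45.0 kcal/mol in electronic energy between the separate, relaxed molecules of the two sides at ωB97M-V/def2-TZVP//B3LYP-D3(BJ)/def2-SVP in the gas phase for the methyl member. The calculation assigns `O=C1CC[C@@H]2CC(Br)=CC[C@]12Br` a reaction energy of -45.6 kcal/mol in electronic energy between the separate, relaxed molecules of the two sides at ωB97M-V/def2-TZVP//B3LYP-D3(BJ)/def2-SVP in the gas phase for the bromo member. The ring `O=C1CC[C@H]2CC(Cl)=CC[C@@]12Br` stands at a reaction energy of -45.4 kcal/mol in electronic energy between the separate, relaxed molecules of the two sides at ωB97M-V/def2-TZVP//B3LYP-D3(BJ)/def2-SVP in the gas phase for the chloro member. Its fluoro counterpart `O=C1CC[C@H]2CC(F)=CC[C@@]12Br` has a reaction energy of -44.2 kcal/mol in electronic energy between the separate, relaxed molecules of the two sides at ωB97M-V/def2-TZVP//B3LYP-D3(BJ)/def2-SVP in the gas phase for the fluoro member.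

The next question concerns the transition state itself. Bond orders are Wiberg bond orders in the IAO basis and charges are IAO charges, at B3LYP-D3(BJ)/def2-SVP. On its place along the path, the transition state is early in all four members. The two forming bonds have made 35% of their change in bond order on average at the transition state of the methyl member, and the two forming bonds have made 36% of their change in bond order on average at the transition state of the bromo member. The two forming bonds have made 36% of their change in bond order on average at the transition state of the chloro member, and the two forming bonds have made 36% of their change in bond order on average at the transition state of the fluoro member.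

How long is the bond to the carbon that bears bromine at this point? The optimised saddle points show a C3-C5 distance of 2.53 Å at the transition state of the methyl member and a C3-C5 distance of 2.54 Å at the transition state of the bromo member. Next stand a C3-C5 distance of 2.55 Å at the transition state of the chloro member and a C3-C5 distance of 2.55 Å at the transition state of the fluoro member.

How evenly do the two new bonds develop? The structures carry a synchronicity of 0.61 at the transition state of the methyl member and a synchronicity of 0.61 at the transition state of the bromo member. The remaining dienes carry a synchronicity of 0.61 at the transition state of the chloro member and a synchronicity of 0.61 at the transition state of the fluoro member. At the transition state of the methyl member, C3-C5 is less advanced than C6-C2, and C6-C2 is further along than C3-C5 at the transition state of the bromo member. Likewise, C6-C2 is further along than C3-C5 at the transition state of the chloro member, and C6-C2 is further along than C3-C5 at the transition state of the fluoro member.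

The last quantity sits right beside the varied group. C6 is bonded to position 4 and is the diene end that meets C2. In rising order of the charge on C6 at the transition state: the fluoro member, -0.30 e; the chloro member, -0.27 e, and the bromo member, -0.26 e, and the methyl member, -0.26 e, about the same.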